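The bonds to be made and broken stand in `C=[C:5]=[C:6]=O.N#[C:9][CH:2]=O>>C=[C:5]([C:6](=O)[C:9]#N)[CH:2]=O`: C6-C9 and C5-C2 form, C2-C9 breaks, and C5-C6 drops to a single bond. All four changes belong to this one step. The steps of its class are taken from two public data sets and computed anew: those in which the same pattern of bonds between the same elements forms, breaks and changes in order.

What are the two molecules? The one on the left is propadienone, an unbranched chain of three carbons and one oxygen with double bonds all along it: a methylene end, then C5, then C6, then the oxygen. C5 carries two double bonds and no hydrogen. C6 also carries two double bonds and no hydrogen, and one of the two goes to the oxygen. The partner is formyl cyanide. C2 is its formyl carbon, with one hydrogen, a double bond to oxygen and a single bond to C9. C9 is the carbon of the cyano group, with a triple bond to nitrogen.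

Which atom finds which partner? The two ends of C2-C9 part and go to neighbouring carbons of the chain: C2 to C5, C9 to C6. At the saddle point C2, C5, C6 and C9 make up a ring of four atoms.

What is new in the product? C5 now bears the formyl group through C5-C2, and it keeps its double bond to the methylene end. C6 is now a ketone carbon that bears the cyano group through C6-C9. The formyl group keeps its hydrogen and its oxygen, and the cyano group keeps its triple bond.

Barriers from the separated molecules, in electronic energy, in the gas phase, on geometries optimised at B3LYP-D3(BJ)/def2-SVP. 25.4 kcal/mol at B3LYP/def2-SVP, 20.5 kcal/mol at B3LYP-D3(BJ)/def2-SVP: this step's barrier moves by -4.9 kcal/mol between the two. Over 189 steps of the class, computed alike, that change has a median of -7.1 kcal/mol; its middle eight tenths run from -8.6 kcal/mol to -5.6 kcal/mol: this step lies over the upper end of that span. Add the class's median to a barrier at B3LYP/def2-SVP: in eight of ten or more of these steps the sum lay within 1.5 kcal/mol of the barrier at B3LYP-D3(BJ)/def2-SVP; on a next step of the class allow for as much. This step's own sum, 18.3 kcal/mol, misses its barrier at B3LYP-D3(BJ)/def2-SVP by 2.2 kcal/mol: more than the allowance; without the median added the miss is 4.9 kcal/mol; this step is itself among the 189 steps counted.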